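Look at the two molecules as drawn before you think about any energy. The diene is `CO[c:8]1[cH:7][cH:2]o[cH:6]1`, a five-membered ring whose oxygen sits between C2 and C6, with a methoxy group on C8. The partner is `[CH2:3]=[CH:9]C(=O)NC`, an alkene from C9 to C3, and C9 carries the amide group. What has to happen? C2-C9 forms and C6-C3 forms, while C7-C8 rises to a double bond and C3-C9, C2-C7 and C6-C8 drop to single bonds. The reacting atoms make a ring of six atoms at the saddle point, on the exo path with the amide s-cis.

How high would you put the climb from the structures alone? The forecaster reasoned that the methoxy group pushes electron density into the diene. It thought the amide a weak acceptor, so the alkene should be only mildly electron-poor. The forecaster argued that the ring's own stabilisation would have to be given up on the way. The barrier should therefore be above that of a well-paired couple. The forecaster judged that the same sacrifice and the bicyclic frame should keep the energy release small.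

Now you need a convention: energies are given in electronic energy at ωB97M-V/def2-TZVP//B3LYP-D3(BJ)/def2-SVP in the gas phase, unless something else is named, and a barrier is counted from the separated molecules. For this saddle point the calculation gives a barrier of 17.3 kcal/mol in electronic energy above the separated molecules at ωB97M-V/def2-TZVP//B3LYP-D3(BJ)/def2-SVP in the gas phase. On the height of the climb, the blind forecast of 22.0 kcal/mol for the barrier in electronic energy above the separated molecules at ωB97M-V/def2-TZVP//B3LYP-D3(BJ)/def2-SVP in the gas phase was 4.7 kcal/mol too high. The blind forecast of -13.0 kcal/mol for the reaction energy in electronic energy between the separate, relaxed molecules of the two sides at ωB97M-V/def2-TZVP//B3LYP-D3(BJ)/def2-SVP in the gas phase was 9.5 kcal/mol too high.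

Which other numbers describe the same saddle point? Walk through the kinds of energy. With vibrations at rest included you have a barrier of 18.6 kcal/mol in electronic energy with zero-point energy above the separated molecules at ωB97M-V/def2-TZVP//B3LYP-D3(BJ)/def2-SVP in the gas phase. Next comes a barrier of 18.0 kcal/mol in enthalpy above the separated molecules at ωB97M-V/def2-TZVP//B3LYP-D3(BJ)/def2-SVP in the gas phase. The harmonic treatment then yields a barrier of 31.5 kcal/mol in free energy (harmonic, 1 atm) above the separated molecules at ωB97M-V/def2-TZVP//B3LYP-D3(BJ)/def2-SVP in the gas phase. What is the treatment of low modes after Grimme? Each vibration's entropy is placed between that of a harmonic oscillator and that of a free rotor, the softer the vibration the closer to the rotor, while zero-point energy and enthalpy stay harmonic. Treated that way, the step has a barrier of 32.2 kcal/mol in free energy (low modes after Grimme, 1 atm) above the separated molecules at ωB97M-V/def2-TZVP//B3LYP-D3(BJ)/def2-SVP in the gas phase. Changing the standard state leaves you with a barrier of 30.3 kcal/mol in free energy (low modes after Grimme, 1 M) above the separated molecules at ωB97M-V/def2-TZVP//B3LYP-D3(BJ)/def2-SVP in the gas phase.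

And what do other levels say on the same geometries? Side by side, on the geometries optimised at B3LYP-D3(BJ)/def2-SVP, the saddle point's and those of the minima on both sides, the barrier in electronic energy above the separated molecules in the gas phase comes to 13.6 kcal/mol at B3LYP-D3(BJ)/def2-SVP, 21.0 kcal/mol at B3LYP/6-31G(d), 17.3 kcal/mol at B3LYP-D3(BJ)/def2-TZVP, 17.6 kcal/mol at ωB97X-D/6-311+G(d,p) and 17.3 kcal/mol at ωB97M-V/def2-TZVP.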